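`c1cncc(-[n:5]2[n:6][cH:8][n:4][n:3]2)c1>>c1cncc([N-:5][N+:6]#[CH:8])c1.[N:4]#[N:3]`

`CC[n:5]1[n:6][cH:8][n:4][n:3]1>>CC[N-:5][N+:6]#[CH:8].[N:4]#[N:3]`

The two reactions shown share their class: either one, taken from left to right as drawn, is a loss of dinitrogen from a 2-substituted tetrazole to a nitrile imine.

The single change between the two structures is the group on N5: a 3-pyridyl group, joined through a ring carbon, in the 3-pyridyl member, and an ethyl group, joined through its methylene carbon, in the ethyl member. On the left-hand side of each reaction stands one molecule with a five-membered tetrazole ring. The ring runs N5, N6, C8, N4, N3 and back to N5, and C8 carries a hydrogen. On the right-hand side stand two molecules: dinitrogen, made of N3 and N4, and an open chain of N5, N6 and C8, in which N5 bears a formal negative charge and N6 a formal positive charge. The same bonds change in both members. C8-N4 and N5-N3 are gone from the right-hand side. C8-N6, a ring bond on the left-hand side, is a triple bond on the right-hand side, and N3-N4, also a ring bond on the left-hand side, is the triple bond of dinitrogen. The group sits directly on N5 on both sides of each reaction. N5 is one end of the broken bond N5-N3, and on the right-hand side it is the end of the open chain.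

The level B3LYP-D3(BJ)/def2-SVP and electronic energy are common to the four reaction energies; the four numbers rest on the structures optimised in the gas phase; one definition serves both members: right-hand side less left-hand side, taken between the separate, relaxed molecules of the two sides; two reaction energies within 1.0 kcal/mol of each other are too close to call; otherwise the more negative one is named as the lower.

The 3-pyridyl member has a reaction energy of 20.4 kcal/mol in the gas phase, the ethyl member one of 27.2 kcal/mol: a difference of 6.8 kcal/mol, and the 3-pyridyl member lies lower.

Taken in a conductor-like polarizable continuum model of acetonitrile, the reaction energy is 20.7 kcal/mol in the 3-pyridyl member's case and 29.7 kcal/mol in the ethyl member's; the 3-pyridyl member's reaction energy is the lower of the two, by 9.0 kcal/mol.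

The difference, the ethyl member's reaction energy less the 3-pyridyl member's, is what a formal exchange would cost or give: the ethyl member's reaction forwards together with the 3-pyridyl member's backwards.

Between the gas phase and the conductor-like model of acetonitrile the shifts in reaction energy are +0.3 kcal/mol for the 3-pyridyl member, +2.5 kcal/mol for the ethyl member: the difference goes from +6.8 kcal/mol to +9.0 kcal/mol, a change of 2.2 kcal/mol.

For this class the count runs over 46 pairs, which draw on 46 reactions: one reaction energy shifts by 2.2 kcal/mol and a pair's difference by 0.6 kcal/mol (median sizes); in eight pairs out of ten the difference changes by 1.6 kcal/mol at most; 29 pairs can be ranked in the gas phase, and in the conductor-like model of acetonitrile the ranking is unchanged in 23, reversed in none and lost, as too close, in 6; this pair is part of that count.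

For one more pair from the class, take the difference in the conductor-like model of acetonitrile to be its value in the gas phase: within 1.6 kcal/mol of that value eight times out of ten; of the 29 ranked pairs the ranking survives in 23; single reaction energies are shifted at least twice as much, 2.2 kcal/mol against 0.6 kcal/mol in the median; whether the continuum model is right in itself, these counts do not say.

This pair: a change of 2.2 kcal/mol in the difference, outside the 1.6 kcal/mol that covers eight pairs in ten; the 3-pyridyl member stays the lower member, in the gas phase and in the conductor-like model of acetonitrile.

How often such an estimate holds was counted on some computed cases of the class; for further cases it may hold less often.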